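Look at the two reactants as drawn, `C[CH:8]=[CH2:5]` and `N[NH:1][CH:3]=O`, next to the product `C[CH:8]([CH2:5][CH:3]=O)[NH:1]N`. In the alkene, C8 carries a methyl group and C5 is the methylene carbon beside it. In the other reactant, N1 carries an amino group and a hydrogen, and it is bonded to C3, the carbon of a formyl group with its oxygen.

Which bonds change? C5-C3 forms. C8-N1 forms. N1-C3 breaks. C8-C5 drops to a single bond. The alkene has been placed between the nitrogen and the formyl carbon, and the four reacting atoms make a ring of four atoms at the saddle point.

What would you expect from the structures alone? A forecaster who saw only the drawings expected a high barrier for a four-membered arrangement of this kind. The forecaster reasoned that the nitrogen lone pair is shared with the carbonyl group, and that this should stiffen the bond that has to break. It thought the amino group on the nitrogen would add to that stiffening. The forecaster judged that the methyl group should help the internal alkene carbon take up the nitrogen, and that this help would do little for the cost. For the geometry, the forecaster expected the new carbon-carbon bond to be still long at the saddle point, since the alkene carbon would only begin to bend the carbonyl carbon out of shape. It reasoned that the carbonyl carbon could not hold both partners, so the bond to nitrogen should already be stretched a good deal. The forecaster concluded that the breaking bond would be further along than the forming carbon-carbon bond.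

Now to the picture at the saddle point. How long are the three bonds? The calculation gives C5-C3 at 1.86 Å and C8-N1 at 2.04 Å and N1-C3 at 1.56 Å at the transition state. For the new carbon-carbon bond, the forecast of 2.10 Å for C5-C3 came out 0.24 Å too long. For the bond to nitrogen that breaks, the forecast of 1.95 Å for N1-C3 came out 0.39 Å too long.

How far has each bond come? A word on the terms: by bond order is meant the Wiberg bond order in the IAO basis, by charge the IAO charge, at B3LYP-D3(BJ)/def2-SVP on the data set's geometries. The calculation gives a C5-C3 bond order of 0.55 at the transition state and an N1-C3 bond order of 0.81. As shares of the whole change, C5-C3 has made 55% of its change in bond order, and N1-C3 has made 35% of its change in bond order. On which of these two is further along: the blind forecast that N1-C3 would be further along than C5-C3 at the transition state does not hold: at the transition state, N1-C3 is less advanced than C5-C3. What about the second new bond? Here C8-N1 has made 39% of its change in bond order at the transition state, and at the transition state, C5-C3 is further along than C8-N1. The alkene bond shows a C8-C5 bond order of 1.28 at the transition state. Where is the charge in the ring? The calculation puts a charge of -0.38 e on C5 and a charge of 0.27 e on C3, the two atoms of the new carbon-carbon bond. And which side does the saddle point look like? On average the three forming and breaking bonds have made 43% of their change in bond order on average, and this is a central transition state.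

Only now the energies, and you need the convention for them: energies are given in electronic energy at B3LYP-D3/TZVP in the gas phase, unless something else is named, and a barrier is counted from the separate reactants, each as the data set optimised it on its own. The energies are the RGD1 data set's own, at B3LYP-D3/TZVP; the set assigned the saddle point to this reaction with a trained classifier and reports no path followed from it at a DFT level; bond orders and charges are ours, at B3LYP-D3(BJ)/def2-SVP on the data set's geometries. How high is the climb? The calculation gives a barrier of 51.0 kcal/mol in electronic energy at B3LYP-D3/TZVP in the gas phase (above the separate reactants, each as the data set optimised it on its own). On that figure, the blind forecast of 48.0 kcal/mol for the barrier in electronic energy at B3LYP-D3/TZVP in the gas phase (above the separate reactants, each as the data set optimised it on its own) came out 3.0 kcal/mol too low. How do the two sides compare? The calculation gives a reaction energy of -2.2 kcal/mol in electronic energy at B3LYP-D3/TZVP in the gas phase (between the molecules of the two sides, each as the data set optimised it on its own). For the way back, the calculation gives a reverse barrier of 53.2 kcal/mol in electronic energy at B3LYP-D3/TZVP in the gas phase (above the product as the data set optimised it on its own).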